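What can be read off the drawing before any number? The reaction of the dimethoxymethyl member is `COC(OC)[C:8](=[O:2])[CH:6]=[C:7]=[O:1].C[C:5]#[CH:4]>>COC(OC)[c:8]1[o:2][cH:4][c:5](C)[c:7](=[O:1])[cH:6]1`. Its group stands on C8, the carbonyl carbon that carries O2 and is joined to C6. The partner is propyne, `[CH:4]#[C:5]C`, and C4 and C5 are its two alkyne carbons. Two bonds form, O2-C4 and C7-C5. C8 receives neither of them; it stands next to O2, one end of the new bonds. The other member is `[O:1]=[C:7]=[CH:6][C:8](=[O:2])c1ccncc1`, with a 4-pyridyl group on C8; the ketene chain of C6, C7 and O1 and the alkyne stay as drawn.

What should such a swap do? The forecaster reasoned that the alkyne would push electron density into the ketene system, and that partial negative charge would spread over O2, C8 and C6. It reasoned, mistakenly, that a 4-pyridyl group would take up that charge by conjugation; resonance puts the charge on O2 and C6 and cannot carry it into a group on C8, the middle carbon of that enolate-like unit. The forecaster expected the dimethoxymethyl group to withdraw charge only through its single bonds. The forecaster concluded that the 4-pyridyl member would have the lower barrier, and it guessed a size for the gap between the two.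

Barriers are counted from the separated molecules; unless something else is named they are given in electronic energy, in the gas phase, at ωB97M-V/def2-TZVP//B3LYP-D3(BJ)/def2-SVP. Concerning the direction of the effect, the blind forecast that the 4-pyridyl member would have the lower barrier holds: the barrier in electronic energy above the separated molecules at ωB97M-V/def2-TZVP//B3LYP-D3(BJ)/def2-SVP in the gas phase for the 4-pyridyl member, 24.2 kcal/mol, is lower than that for the dimethoxymethyl member, 25.5 kcal/mol. The size of the gap is the next thing a sceptic wants: the barrier in electronic energy above the separated molecules at ωB97M-V/def2-TZVP//B3LYP-D3(BJ)/def2-SVP in the gas phase of the dimethoxymethyl member lies 1.3 kcal/mol above that of the 4-pyridyl member. The blind forecast of 2.0 kcal/mol for the gap by which the 4-pyridyl member would lie below the other, both barriers taken in electronic energy above the separated molecules at ωB97M-V/def2-TZVP//B3LYP-D3(BJ)/def2-SVP in the gas phase, came out 0.7 kcal/mol too large, which counts as a hit.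

What do the two saddle points look like? Their description needs one more convention: bond orders are Wiberg bond orders in the IAO basis and charges are IAO charges, at B3LYP-D3(BJ)/def2-SVP. The group stands next to O2. The bond to ask about is O2-C4, then C7-C5. How far have these bonds come, and what charge sits on the four atoms that they join? The two members are about the same in the mean share of their change in bond order that the two forming bonds have made, the charge on O2, the charge on C7, the charge on C4 and the charge on C5, all at the transition state. Which of the two forming bonds has gone further in the 4-pyridyl member? At the transition state of the 4-pyridyl member, O2-C4 is less advanced than C7-C5. How evenly do the two bonds change? The synchronicity at the transition state of the 4-pyridyl member, 0.69, is smaller than that at the transition state of the dimethoxymethyl member, 0.75. And where does the saddle point sit on the path? The transition state is early in both members. Where does the step end? The reaction energy in electronic energy between the separate, relaxed molecules of the two sides at ωB97M-V/def2-TZVP//B3LYP-D3(BJ)/def2-SVP in the gas phase for the 4-pyridyl member, -56.1 kcal/mol, and that for the dimethoxymethyl member, -55.3 kcal/mol, are about the same. One doubt remains: what do the two barriers come to at the level of the geometries? The barrier in electronic energy above the separated molecules at B3LYP-D3(BJ)/def2-SVP in the gas phase for the 4-pyridyl member, 16.0 kcal/mol, is lower than that for the dimethoxymethyl member, 18.6 kcal/mol.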